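A benzene ring in `CCCc1ccc[c:8]([N+:5]#[C-:6])c1` carries a propyl chain and, on the labelled ring carbon C8, a group of two atoms: N5 is the atom bonded to the ring and C6 is the terminal atom. The product side is `CCCc1ccc[c:8]([C:6]#[N:5])c1`. The step drawn here, read from left to right, is a rearrangement of an isocyanide to a nitrile.

In the reactant, C8 is bonded to N5 and to two ring neighbours, each of which bears a hydrogen. The propyl chain stands on the ring carbon next to one of those neighbours, meta to C8. N5 is joined to C6 by a triple bond, and the drawing places a formal positive charge on N5 and a formal negative charge on C6. C6 has no other partner and bears no hydrogen. In the product, the two atoms stand on C8 in the opposite sense: C6 is the atom bonded to the ring, and N5 is the terminal atom, with a triple bond between them. Neither atom carries a formal charge in this drawing. One bond is new on the product side, C8-C6, and one is gone, C8-N5.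

Both levels are run on one set of geometries, from B3LYP-D3(BJ)/def2-SVP; the energies are electronic, in the gas phase; reaction energies are differences between the reactant and the product, each at its lowest located minimum. The reaction energy of this step is -19.3 kcal/mol at B3LYP-D3(BJ)/def2-SVP, -20.9 kcal/mol at B3LYP-D3(BJ)/def2-TZVP: the reaction energy shifts by -1.6 kcal/mol. Within the class, over 192 counted steps, shifts run from -1.7 kcal/mol to -1.3 kcal/mol in eight cases of ten, with a median of -1.6 kcal/mol; this step is among those counted and lies inside that span. As to a further step of the class, the class's rule gives its reaction energy at B3LYP-D3(BJ)/def2-TZVP as the one at B3LYP-D3(BJ)/def2-SVP less 1.6 kcal/mol, with a margin of 0.3 kcal/mol (how far the span above reaches from its median); such a margin covers the move from one level to the other and says nothing of the error left at the second. On this step -19.3 kcal/mol less 1.6 kcal/mol gives -20.9 kcal/mol, which is the value computed at B3LYP-D3(BJ)/def2-TZVP to the tenth.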